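`C1CC([NH2+:6][BH3-:5])C1.C[C:2](C(F)(F)F)=[O:8]>>C1CC([NH:6][BH2:5])C1.C[C@H:2](C(F)(F)F)[OH:8]`

`COC(=O)C[NH2+:6][BH3-:5].C[C:2](C(F)(F)F)=[O:8]>>COC(=O)C[NH:6][BH2:5].C[C@@H:2](C(F)(F)F)[OH:8]`

Taken from left to right as drawn, the one reaction is a transfer of two hydrogens from an amine borane to a carbonyl group and so is the other.

One group is swapped, and it is the group on N6: the cyclobutyl member has a cyclobutyl ring there, the (methoxycarbonyl)methyl member a (methoxycarbonyl)methyl group. On the left-hand side of each reaction stand two molecules: the amine borane, with N6 bonded to B5, a formal plus charge on N6 and a formal minus charge on B5, and a ketone whose C2 bears a methyl group and a trifluoromethyl group. On the right-hand side stand a neutral boron-nitrogen compound and an alcohol. The right-hand side has two bonds that the left-hand side has not: H6-O8 and H5-C2. Two bonds are gone: H6-N6 and B5-H5. C2-O8 drops to a single bond. The changed group sits on N6 on both sides, directly on an atom whose bonds change, and on the right it stands in the boron-nitrogen compound. In the cyclobutyl member a ring carbon is bonded to N6. In the (methoxycarbonyl)methyl member a methylene carbon is bonded to N6, and the ester group stands on that methylene, one atom away from N6. The ketone and the alcohol hold no part of the changed group.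

The four numbers rest on the structures optimised at B3LYP-D3(BJ)/def2-SVP; for both members the reaction energy is taken between the separate, relaxed molecules of the two sides, right-hand side less left-hand side; which member has the lower, that is the more negative, reaction energy is said only for differences above 1.0 kcal/mol; the reaction energies compared are electronic ones, for the gas phase. The reaction energies at B3LYP/def2-SVP are -27.2 kcal/mol (the cyclobutyl member) and -25.7 kcal/mol (the (methoxycarbonyl)methyl member), so that the cyclobutyl member lies 1.5 kcal/mol lower. Taken at B3LYP-D3(BJ)/def2-SVP, the reaction energy is -26.4 kcal/mol in the cyclobutyl member's case and -25.3 kcal/mol in the (methoxycarbonyl)methyl member's; the difference comes to 1.1 kcal/mol, and the lower value belongs to the cyclobutyl member. The difference, the (methoxycarbonyl)methyl member's reaction energy less the cyclobutyl member's, is what a formal exchange would cost or give: the (methoxycarbonyl)methyl member's reaction forwards together with the cyclobutyl member's backwards. Putting B3LYP-D3(BJ)/def2-SVP in place of B3LYP/def2-SVP shifts the cyclobutyl member's reaction energy by +0.8 kcal/mol and the (methoxycarbonyl)methyl member's by +0.4 kcal/mol; with its sign, the difference is +1.5 kcal/mol before and +1.1 kcal/mol after the change, 0.4 kcal/mol apart. For 271 pairs from 249 reactions of the class, a reaction energy shifts by 0.5 kcal/mol in the median, a difference by 0.3 kcal/mol (sizes only); eight in ten differences change by 0.6 kcal/mol at most; a lower member is named at B3LYP/def2-SVP in 202 pairs; at B3LYP-D3(BJ)/def2-SVP that member stays lower in 187, gives way in none, and the call is too close in 15; this pair is part of that count. If the pair is a new one of this class, the difference at B3LYP/def2-SVP is kept as the estimate at B3LYP-D3(BJ)/def2-SVP, with 0.6 kcal/mol either way covering eight cases out of ten; in 187 of the 202 ranked pairs the lower member stays the same; one reaction energy alone shifts by 0.5 kcal/mol in the median, more than the 0.3 kcal/mol of a difference but short of double; whether either level is right in itself, these counts do not say. The rule, applied to this pair, misses by 0.4 kcal/mol, within the 0.6 kcal/mol allowed; and the cyclobutyl member keeps the lower reaction energy from B3LYP/def2-SVP to B3LYP-D3(BJ)/def2-SVP.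

How often such an estimate holds was counted on some computed cases of the class; for further cases it may hold less often.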